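`COC(=O)[N-:3]/[N+:6](C)=[N:5]/C.COC(=O)[CH:4]=[CH2:1]>>COC(=O)[N:3]1[N:6](C)[N:5](C)[CH2:1][C@@H:4]1C(=O)OC`

`COC(=O)[N-:3]/[N+:6](C)=[N:5]/C.C[Se][CH:4]=[CH2:1]>>COC(=O)[N:3]1[N:6](C)[N:5](C)[CH2:1][C@H:4]1[Se]C`

As drawn, from left to right, either reaction is a 1,3-dipolar cycloaddition of an azimine to an alkene.

The single change between the two structures lies on C4 of the alkene: the methoxycarbonyl member carries a methoxycarbonyl group there, bonded through its carbonyl carbon, and the methylseleno member carries a methylseleno group, bonded through selenium. In both alkenes C4 also bears one hydrogen and is double-bonded to C1, a methylene end. The azimine is the same molecule in both members, a chain of three nitrogens. N3 carries a methoxycarbonyl group of its own and a formal negative charge; N6, the middle atom, carries a methyl group and a formal positive charge; N5 carries a methyl group and is double-bonded to N6.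

In both members two bonds form, N5-C1 and N3-C4, and none breaks as drawn. N5-N6 drops to a single bond, C1-C4 drops to a single bond, and the formal charges on N3 and N6 are gone from the drawn products. The changed group therefore sits directly on an atom that gains a bond, the alkene carbon that joins N3, while C1 bears no substituent. Each product holds a saturated ring of five atoms, running N3, N6, N5, C1, C4 and back to N3. The substituents stay where they were, and C4 is drawn with one configuration in each product.

Each structure is the one optimised at B3LYP-D3(BJ)/def2-SVP, whatever the level of its energy; at 1.0 kcal/mol or less a gap counts as too close to call; electronic energy and the gas phase apply to every barrier here; for either member a barrier is the height above the separated molecules. Each member's transition state is the exo one; the endo paths are not compared here. The methoxycarbonyl member comes to a barrier of 3.1 kcal/mol at B3LYP-D3(BJ)/def2-SVP, the methylseleno member to one of 5.8 kcal/mol, a gap of 2.7 kcal/mol with the methoxycarbonyl member as the lower. The methoxycarbonyl member's barrier stands at 10.7 kcal/mol and the methylseleno member's at 13.6 kcal/mol at ωB97M-V/def2-TZVP, a gap of 2.9 kcal/mol with the methoxycarbonyl member as the lower. The barriers move by +7.6 kcal/mol for the methoxycarbonyl member and by +7.8 kcal/mol for the methylseleno member between B3LYP-D3(BJ)/def2-SVP and ωB97M-V/def2-TZVP; the gap between the two, counted as the methylseleno member's barrier less the methoxycarbonyl member's, changes from +2.7 kcal/mol to +2.9 kcal/mol, by 0.2 kcal/mol. Over 189 counted pairs, made of 162 reactions of this class, the same change of level moves a barrier by 7.7 kcal/mol in the median and a pair's gap by 0.8 kcal/mol, sizes without sign; eight of ten gaps move by 1.4 kcal/mol or less; the order that is called at B3LYP-D3(BJ)/def2-SVP, in 117 pairs, stands at ωB97M-V/def2-TZVP in 91, is turned round in none and is too close to call in 26; this pair is one of those counted. As for a further pair of this class, the estimate of the gap at ωB97M-V/def2-TZVP is the gap at B3LYP-D3(BJ)/def2-SVP, to within 1.4 kcal/mol in eight cases of ten; the barriers themselves move at least twice as far: 7.7 kcal/mol in the median against 0.8 kcal/mol; what is counted is what the change of level does to a pair's gap, not the error of either level. With 0.2 kcal/mol, the move of this pair's gap lies within the allowance of 1.4 kcal/mol; the order of the two holds, with the methoxycarbonyl member the lower at B3LYP-D3(BJ)/def2-SVP as at ωB97M-V/def2-TZVP.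

How often such an estimate holds was counted on some computed cases of the class; for further cases it may hold less often.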